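I begin with what the forecaster had. It saw the structures, the bonds that change, the level and the medium. It saw no number from the calculation. I write the step down: `[N:2]1(CC(c2snc(n2)C)=CCC1)CC.Fc1ccc(cc1)[CH2:3][Br:6]>>CC[N@+:2]1([CH2:3]c2ccc(F)cc2)CCC=C(c2nc(C)ns2)C1.[Br-:6]`. The step is a displacement of halide from an alkyl halide by a tertiary amine.

I read the drawing first. The amine ring has six atoms and one carbon-carbon double bond. A thiadiazole ring stands on one alkene carbon. An ethyl group sits on N2. C3 is a benzylic carbon and carries Br6. A fluorine stands para to C3 on the benzene ring. N2-C3 forms. C3-Br6 breaks. In the product N2 bears a positive charge and Br6 is a bromide anion. That is all the drawing gives me.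

Now the forecaster's reasoning. The forecaster reasoned that N2 would attack C3 from the back. It reasoned that two neutral partners become a pair of ions, and that this separation of charge should push the barrier up. The forecaster thought the benzylic position should help, because the ring would overlap with a nearly planar C3 at the saddle. It thought that the thiadiazole-bearing alkene would slightly weaken N2 as a nucleophile. It assumed that the two partners would be well bound to each other on the reactant side, and that this should raise the barrier. The forecaster expected C3-Br6 to be clearly stretched at the saddle point. It reasoned that N2-C3 should be clearly longer there than in the product, since the benzylic centre would tolerate an open geometry.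

Now the calculation. Behind both geometries and energies stands a neural network potential named OrbMol v2. Counting starts at the partners' complex, in gas-phase electronic energy, if nothing else is said.

I take the height of the step first. The calculation finds a 26.2 kcal/mol barrier. The blind guess of 19.0 kcal/mol for the barrier was 7.2 kcal/mol too low. The path was followed from one initial conformer.

Next, the geometry at C3. The saddle point shows an angle N2-C3-Br6 of 160° at the saddle point.

I turn to the bonding. GFN2-xTB yielded the Wiberg bond orders and the charges. The saddle point has a bond order of 0.34 for N2-C3 in the transition state and a bond order of 0.45 for C3-Br6.

Now the bond that breaks. The reactant has C3-Br6 measuring 1.97 Å at the reactant end of the path. The computed saddle point has a C3-Br6 separation of 2.57 Å in the transition structure. The guess of 2.50 Å for C3-Br6 came out 0.07 Å too short.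

Last, the bond that forms. The product has N2-C3 at 1.53 Å at the end of the path. The saddle point has N2-C3 at 1.99 Å at the saddle. The guess of 2.12 Å for N2-C3 came out 0.13 Å too long. The potential imitates ωB97M-V in def2-TZVPD.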